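How high is the barrier of the step `c1ccc([N-:2][N+:8]#[CH:6])cc1.CO[C:4]#[CH:7]>>CO[c:4]1[n:2](-c2ccccc2)[n:8][cH:6][cH:7]1`, how long are the two forming bonds at its transition state, and what does that transition state look like?

At first sight the forecaster thought that C6 would be the electrophilic end of the molecule with the phenyl group and that N2 would be its nucleophilic end. The step drawn here, read from left to right, is a 1,3-dipolar cycloaddition of a nitrile imine to an alkyne. Partner A is `[CH:6]#[N+:8][N-:2]c1ccccc1`, which bears N2, C6 and N8, and partner B is `[CH:7]#[C:4]OC`, which bears C4 and C7. In the drawing, C4 carries the methoxy group, C7 carries a hydrogen and N2 carries the phenyl group. C6-C7 and N2-C4 form, and a ring of five atoms closes in the product.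

The forecaster reasoned that the methoxy group on C4 would push electron density onto C7 and make C7 the nucleophilic end of partner B. It thought that C4 would be the more electrophilic of the two alkyne carbons. The best orbital match should therefore pair C7 with C6 and C4 with N2. The forecaster reasoned that the main flow of electrons would run from the filled orbital of partner B into the empty orbital of partner A. It expected C6-C7 to be clearly shorter than N2-C4 at the transition state for that reason. The forecaster argued that the phenyl group on N2 would spread the negative charge and delay the contact at N2-C4 still further. The forecaster assumed that partner A would be a reactive dipole and that partner B would suit it in this polarity sense. From there it reasoned its way to a figure for the barrier above the complex. The forecaster also reasoned that closing the ring would offer a large driving force and that the transition state would therefore be early.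

Now to the energies. Unless something else is named, an energy here is an electronic energy at ωB97M-V/def2-TZVP on geometries from B3LYP-D3(BJ)/def2-SVP in the gas phase and a barrier is counted from the complex of the two partners. Between the two ends of the path the calculation places a reaction energy of -112.8 kcal/mol between the minima at the two ends of the path, in electronic energy at ωB97M-V/def2-TZVP//B3LYP-D3(BJ)/def2-SVP in the gas phase. The climb can be split into what the partners pay and what they get back. That split starts from a barrier that comes to 5.2 kcal/mol above the separated molecules, in electronic energy at B3LYP-D3(BJ)/def2-SVP in the gas phase. The 9.4 kcal/mol of electronic energy to distort partner A, the 5.6 kcal/mol of electronic energy to distort partner B and the electronic interaction energy of -9.8 kcal/mol between them add up to the barrier of 5.2 kcal/mol in electronic energy above the separated molecules at B3LYP-D3(BJ)/def2-SVP in the gas phase. The electronic distortion energy of partner A at B3LYP-D3(BJ)/def2-SVP in the gas phase, 9.4 kcal/mol, is larger than that of partner B, 5.6 kcal/mol. The barrier asked for in the question is a barrier that comes to 13.1 kcal/mol above the complex of the two partners, in electronic energy at ωB97M-V/def2-TZVP//B3LYP-D3(BJ)/def2-SVP in the gas phase. The blind forecast of 10.0 kcal/mol for the barrier in electronic energy above the complex of the two partners at ωB97M-V/def2-TZVP//B3LYP-D3(BJ)/def2-SVP in the gas phase turned out 3.1 kcal/mol too low.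

Next comes the saddle point itself, a structure with a single imaginary frequency of 371i cm-1. Its geometry has C6-C7 measuring 2.40 Å at the transition state. The forecast of 2.15 Å for C6-C7 turned out 0.25 Å too short. On the nitrogen side the optimised structure has N2-C4 measuring 2.40 Å. The forecast of 2.50 Å for N2-C4 turned out 0.10 Å too long, which counts as a hit.

The last question is how far the bonds have come. Charges are IAO charges and bond orders are Wiberg bond orders in the IAO basis, at B3LYP-D3(BJ)/def2-SVP. For the forming bonds the calculation has C6-C7 with a bond order of 0.21 at the transition state and N2-C4 with a bond order of 0.16. Among the bonds already present in the partners stand N8-N2 with a bond order of 1.44, C6-N8 with a bond order of 2.14 and C7-C4 with a bond order of 2.54. Along the path the bonds change in one stage. The two forming bonds have made 14% of their change in bond order on average at the transition state. The blind forecast that the transition state would be early holds: the transition state is early.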